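Two bonds have to be made in `O=C1CC[N+:1](=[CH2:7])[N-:3]1.COC(=O)O[CH:4]=[CH2:6]>>COC(=O)O[C@H:4]1[N:3]2C(=O)CC[N:1]2[CH2:7][CH2:6]1`: C7-C6 forms and N3-C4 forms. Nothing drawn on the left comes apart altogether, yet two double bonds are spent. C7-N1 drops to a single bond. C6-C4 drops to a single bond as well.

Take the left partner first. It is a five-membered ring that holds two adjacent nitrogens, a carbonyl group and two methylene groups. N3 sits between N1 and the carbonyl carbon and carries the formal negative charge. N1 carries the formal positive charge and holds C7, a methylene end outside the ring, by a double bond. In the alkene, C4 bears the methoxycarbonyloxy group and C6 is the methylene end. Joining C7 to C6 and N3 to C4 closes a new ring, which runs through N3, C4, C6, C7 and N1. The product has two five-membered rings that share a nitrogen-nitrogen bond. The carbonyl group and the two ring methylene groups stay as drawn on both sides.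

The step drawn here, read from left to right, is a 1,3-dipolar cycloaddition of an azomethine imine to an alkene. The transition state found by the calculation has the endo shape. For all that comes, unless the sentence names something else, read every energy as electronic energy at B3LYP-D3(BJ)/def2-SVP in the gas phase and every barrier as measured from the complex of the two partners. The charges are IAO charges and the bond orders are of Wiberg's kind, in the IAO basis.

Where on the path does the transition state lie? The transition state is reached at 42% of the stretch of the path in which the bonds change. The pairs to look at there are C7 with C6 and N3 with C4. 42% into the stretch of the path in which the bonds change, the electronic energy at B3LYP-D3(BJ)/def2-SVP in the gas phase stands at 15.2 kcal/mol above the complex of the two partners; C7-C6 is 2.06 Å long (bond order 0.47), N3-C4 is 2.34 Å long (0.27).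

How high is the barrier to the transition state? The calculation gives a 15.2 kcal/mol barrier in electronic energy above the complex of the two partners at B3LYP-D3(BJ)/def2-SVP in the gas phase. Beside it stands a 19.3 kcal/mol barrier in electronic energy above the complex of the two partners at ωB97M-V/def2-TZVP//B3LYP-D3(BJ)/def2-SVP in the gas phase.

How far have the bond changes come at the transition state? Judged by how far the bond changes have come at the transition state, 37% on average (under 40% early, over 60% late), the transition state is early; the per cent of the stretch says where it lies on the way, which is another measure.

Which of the two new bonds has come further at that point, C7-C6 or N3-C4? C7-C6 is further along than N3-C4 at the transition state.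

And do the two new bonds change together or one after the other? Along the path C7-C6 changes before N3-C4. In numbers, C7-C6 has made half of its change by 44% of the stretch of the path in which the bonds change, and N3-C4 has made half of its change by 64% of that stretch. The path has a single stage.

Then N3 and C4 are the atoms to watch. 74% into the stretch of the path in which the bonds change, the electronic energy at B3LYP-D3(BJ)/def2-SVP in the gas phase stands at 0.2 kcal/mol above the complex of the two partners; C7-C6 is 1.62 Å long (bond order 0.91), N3-C4 is 2.00 Å long (0.60). The point at 74% of that stretch is not the path's end: its energy stands 31.6 kcal/mol above the minimum at the product end of the path. The calculation assigns the whole step a reaction energy that comes to -31.4 kcal/mol in electronic energy between the minima at the two ends of the path at B3LYP-D3(BJ)/def2-SVP in the gas phase.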